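Bonds to make and break, by atom label, straight off the drawing: `N#CC[C:2](CCCC/[CH:7]=[CH:5]/[CH:6]=[CH2:9])=[CH2:8]>>N#CC[C@:2]12CCCC[C@H:7]1[CH:5]=[CH:6][CH2:9][CH2:8]2`. The step drawn here, read from left to right, is an intramolecular Diels-Alder reaction. Two bonds form, C9-C8 and C7-C2, and no pair of bonded atoms comes apart. The left side is a single open chain with no ring in it. C2 is an alkene carbon, double-bonded to C8, a methylene end, and it carries a cyanomethyl group and a tether of four methylene groups. The cyano group sits one carbon away from C2, on that cyanomethyl methylene. The tether ends at C7, which carries one hydrogen and opens a conjugated diene running C7, C5, C6, C9, with C9 as the other methylene end. The right side has two six-membered rings. The new one runs C2, C7, C5, C6, C9, C8, and the tether closes the second through C2 and C7, with C7-C2 shared between them. C6-C5 rises to a double bond. C9-C6 drops to a single bond. C5-C7 drops to a single bond. C8-C2 drops to a single bond. C2 now has four carbon neighbours, and C7 has three plus its hydrogen. Electronic energies in the gas phase are used throughout; each reaction energy is taken between the reactant and the product, each at its lowest located minimum; one set of geometries, optimised at B3LYP-D3(BJ)/def2-SVP, serves both levels. For this step the calculation gives a reaction energy of -40.1 kcal/mol at B3LYP-D3(BJ)/def2-SVP and of -43.4 kcal/mol at ωB97M-V/def2-TZVP: the reaction energy shifts by -3.3 kcal/mol. Over 360 counted steps of this class, the shift has a median of -3.7 kcal/mol, eight of ten from -4.9 kcal/mol to -2.0 kcal/mol; this step, one of those counted, lies inside that span. For a further step of this class, the estimate of the reaction energy at ωB97M-V/def2-TZVP is the value at B3LYP-D3(BJ)/def2-SVP less 3.7 kcal/mol, allowing 1.7 kcal/mol (how far the span above reaches from its median); what the margin covers is the shift's spread among the counted steps, not the error of either level. For this step the rule yields -40.1 kcal/mol less 3.7 kcal/mol, that is -43.8 kcal/mol; at ωB97M-V/def2-TZVP the calculation gives -43.4 kcal/mol; 0.4 kcal/mol apart, inside the margin.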